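`C[Si](C)(C)C[N@H+:2](C)[BH3-:1].O=[C:7]=[O:6]`

What does swapping the group on N2 do to this hydrogen transfer onto carbon dioxide?

The single change is the group on N2: a (trimethylsilyl)methyl group in one member and a 4-chlorophenyl group in the other. Let us write both reactions out. The (trimethylsilyl)methyl member is `C[Si](C)(C)C[N@H+:2](C)[BH3-:1].O=[C:7]=[O:6]>>C[Si](C)(C)C[N:2](C)[BH2:1].O=[CH:7][OH:6]`, and the 4-chlorophenyl member is `C[N@@H+:2](c1ccc(Cl)cc1)[BH3-:1].O=[C:7]=[O:6]>>C[N:2](c1ccc(Cl)cc1)[BH2:1].O=[CH:7][OH:6]`. Everything else at the reacting centre is shared: N2 carries a methyl group, H2 and B1, B1 carries H1, and carbon dioxide is the partner. Now read the drawings from left to right. H2 moves from N2 to O6, and H1 moves from B1 to C7. Two bonds form, H2-O6 and H1-C7, and two break, H2-N2 and B1-H1. The varied group stands directly on N2, an atom that gives up a bond in this step, and B1 is its neighbour.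

Three questions are open. How high is the barrier in each member? How far has each bond come at the transition state? Where does each reaction end?

Take the barrier to begin with. The setting, unless another is named: electronic energy, ωB97M-V/def2-TZVP//B3LYP-D3(BJ)/def2-SVP, the gas phase, with a barrier measured from the separated molecules. For this pair, going from the 4-chlorophenyl member to the (trimethylsilyl)methyl member raises the barrier in electronic energy above the separated molecules at ωB97M-V/def2-TZVP//B3LYP-D3(BJ)/def2-SVP in the gas phase by 2.0 kcal/mol, from 23.1 kcal/mol to 25.1 kcal/mol.

Now we go to the transition states, one bond at a time. By bond order is meant the Wiberg bond order in the IAO basis, by charge the IAO charge, at B3LYP-D3(BJ)/def2-SVP. Start at N2, the atom that bears the group. The bond to ask about there is H2-N2, and the hydrogen it holds is bound for O6. How do the breaking bond and the forming bond on H2 stand against each other? At the transition state of the 4-chlorophenyl member, H2-O6 and H2-N2 are about equally far along, and at the transition state of the (trimethylsilyl)methyl member, H2-O6 and H2-N2 are about equally far along.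

Move along to B1, the neighbour of N2. How does B1-H1 compare with the bond we just looked at? At the transition state of the 4-chlorophenyl member, B1-H1 is further along than H2-N2, and B1-H1 is further along than H2-N2 at the transition state of the (trimethylsilyl)methyl member.

Then follow H1 across to C7. How does the new bond there compare with H2-N2? H1-C7 is further along than H2-N2 at the transition state of the 4-chlorophenyl member, and H1-C7 is further along than H2-N2 at the transition state of the (trimethylsilyl)methyl member. What about the two bonds on H1? At the transition state of the 4-chlorophenyl member, B1-H1 and H1-C7 are about equally far along, and at the transition state of the (trimethylsilyl)methyl member, H1-C7 and B1-H1 are about equally far along.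

Now put the two members side by side. For the new bond at C7, the share of its change in bond order that H1-C7 has made at the transition state of the (trimethylsilyl)methyl member, 72%, is larger than that at the transition state of the 4-chlorophenyl member, 66%. Across the remaining bonds and atoms, the two members are about the same in the share of its change in bond order that H2-O6 has made, the share of its change in bond order that H2-N2 has made, the share of its change in bond order that B1-H1 has made, the charge on H2, the charge on N2, the charge on H1, the charge on C7 and the charge on O6, all at the transition state. At B1, the charge on B1 at the transition state of the 4-chlorophenyl member, -0.08 e, is more negative than that at the transition state of the (trimethylsilyl)methyl member, -0.05 e.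

Where does each reaction end? The reaction energy in electronic energy between the separate, relaxed molecules of the two sides at ωB97M-V/def2-TZVP//B3LYP-D3(BJ)/def2-SVP in the gas phase for the 4-chlorophenyl member, -1.7 kcal/mol, is lower than that for the (trimethylsilyl)methyl member, 3.4 kcal/mol.

Finally, set a second pair of barriers beside the two from the start: the barrier in electronic energy above the separated molecules at B3LYP-D3(BJ)/def2-SVP in the gas phase for the 4-chlorophenyl member, 15.3 kcal/mol, is lower than that for the (trimethylsilyl)methyl member, 16.6 kcal/mol.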